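The question is how the reaction `CN(C)C(=O)[CH:2]=[N+:4]=[N-:6].C[C:3]#[C:8]c1ncco1>>CN(C)C(=O)[C@@H:2]1[N:4]=[N:6][C:8](c2ncco2)=[C:3]1C` proceeds, how high its barrier stands and what its transition state looks like.

The forecaster reasoned that the diazo carbon C2 would be the nucleophilic end of the dipole and that the terminal nitrogen N6 would be the electrophilic end. As drawn, from left to right, this step is a 1,3-dipolar cycloaddition of a diazo compound to an alkyne. Partner A is `CN(C)C(=O)[CH:2]=[N+:4]=[N-:6]`, which bears C2, N4 and N6, and partner B is `C[C:3]#[C:8]c1ncco1`, which bears C3 and C8. C2 carries the dimethylamide group, C3 carries the methyl group and C8 carries the oxazole ring. Two bonds form, C2-C3 and N6-C8, while C2-N4 drops to a single bond and C3-C8 drops to a double bond. The product is a ring of five atoms, C2, N4, N6, C8 and C3.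

The forecaster argued that the oxazole ring would make C3 the more electrophilic alkyne carbon. It reasoned that the same ring would stabilize a negative charge on C8 during the attack of C2 on C3. The forecaster inferred that the carbon-carbon bond should run ahead of the carbon-nitrogen bond at the transition state. The carbon-nitrogen bond should therefore still be the longer of the two at that point.

The height of the barrier was the next thing to estimate. The forecaster judged the frontier orbital match to be only moderate because a withdrawing carbonyl on the dipole would meet a withdrawing heteroaryl on the alkyne. It also reasoned that an internal alkyne would add to the cost. A barrier somewhat above that of a simple diazoalkane with a terminal alkyne was expected.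

The forecaster assumed that an alkyne cycloaddition would reach its transition state while both forming bonds were still long. It expected little rehybridization at the alkyne carbons. It concluded that the transition state should be early.

Now the calculation. The path runs in one stage, and its saddle point has a single imaginary frequency of 446i cm-1. There the reacting atoms form a ring of five atoms, and the amide carbonyl group is s-trans to the C2-N4 bond.

For the energies, the level is M06-2X/def2-TZVP//B3LYP-D3(BJ)/def2-SVP in the gas phase, the energies are given in electronic energy and a barrier is counted from the complex of the two partners, unless something else is named. The step faces a barrier of 28.2 kcal/mol at M06-2X/def2-TZVP//B3LYP-D3(BJ)/def2-SVP in the gas phase, in electronic energy, above the complex of the two partners. The blind forecast of 21.0 kcal/mol for the barrier in electronic energy above the complex of the two partners at M06-2X/def2-TZVP//B3LYP-D3(BJ)/def2-SVP in the gas phase was 7.2 kcal/mol too low. Beyond the saddle point comes a -39.9 kcal/mol reaction energy at M06-2X/def2-TZVP//B3LYP-D3(BJ)/def2-SVP in the gas phase, in electronic energy, between the minima at the two ends of the path. On the orbitals of the two partners, the gap from the HOMO of partner B to the LUMO of partner A at B3LYP-D3(BJ)/def2-SVP, 4.5 eV, is smaller than the gap from the HOMO of partner A to the LUMO of partner B at B3LYP-D3(BJ)/def2-SVP, 5.5 eV.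

The geometry comes next. Two distances mark the carbon-carbon bond, a C2-C3 distance of 1.50 Å at the product end of the path and a C2-C3 distance of 2.14 Å at the transition state. The forecast of 2.20 Å for C2-C3 was 0.06 Å too long, which counts as a hit. For the carbon-nitrogen bond the matching pair is an N6-C8 distance of 1.43 Å at the product end of the path and an N6-C8 distance of 2.41 Å at the transition state. The forecast of 2.48 Å for N6-C8 was 0.07 Å too long, which counts as a hit. Of the stretching of the two forming bonds in the imaginary mode, C2-C3 makes up 67%.

How far have the bonds come at the saddle point? Here by bond order is meant the Wiberg bond order in the IAO basis, by charge the IAO charge, at B3LYP-D3(BJ)/def2-SVP. The two new bonds appear as C2-C3 with a bond order of 0.36 at the transition state and N6-C8 with a bond order of 0.22. Among the bonds already present in the partners, the calculation has C2-N4 with a bond order of 1.25, C3-C8 with a bond order of 2.39 and N4-N6 with a bond order of 2.31. Along the path N6-C8 lags behind C2-C3. The optimised structure has a synchronicity of 0.73 at the transition state. C2-C3 stands at 35% of its change in bond order at the transition state, and N6-C8 stands at 20% of its change in bond order. The two forming bonds have made 28% of their change in bond order on average. The blind forecast that the transition state would be early holds: the saddle point is early.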